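The forecaster had the drawn structures, the list of bonds that change, and the level and medium of the calculation. It had no energy, no length and no bond order. The reactant is `[H]/N=C/N=C`, with labels `[H]/N=[CH:3]/[N:2]=[CH2:6]`, and the product is `[H]/N=[C-:3]/[NH+:2]=[CH2:6]`.

What can be read from the drawing alone? H3 sits on C3, and C3 is bonded to N2, which in turn carries the methylene carbon C6 through a double bond. In the step C3-H3 breaks. N2-H3 forms. In the product as drawn, N2 bears a formal positive charge and C3 a formal negative one. The other imine nitrogen keeps its hydrogen.

How did the forecaster get from there to a barrier? The forecaster pictured H3 bridging both atoms at once in a tight arrangement. It reasoned that such a shift would be costly, since a carbon-hydrogen bond has to be given up while a carbon with only two neighbours is built. The forecaster judged that the product would lie above the reactant in energy. It assumed that the reverse step would be easy, so that the forward barrier should consist of the energy difference plus a small addition.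

What did that imply for the geometry? The forecaster inferred that the transition state would be late and would look like the charge-separated product. It expected the bond from H3 to carbon to be stretched at that point, and it expected the bond from H3 to nitrogen to be the shorter of the two.

Now the optimised saddle point. It is a proper one, with a single imaginary frequency of 1691i cm-1, and the path runs in one stage. How close has H3 come to nitrogen? The geometry has N2-H3 at 1.22 Å at the transition state, against N2-H3 at 1.02 Å at the product end of the path. For this distance, the blind forecast of 1.25 Å for N2-H3 at the transition state is 0.03 Å longer than the calculated value and counts as a hit.

How long is the bond to carbon? It starts with C3-H3 at 1.11 Å at the reactant end of the path, and the saddle point shows C3-H3 at 1.46 Å at the transition state. The forecast of 1.40 Å for C3-H3 is 0.06 Å shorter than the calculated value and counts as a hit.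

How far have the bonds changed in their orders? A word on the terms: by bond order is meant the Wiberg bond order in the IAO basis, by charge the IAO charge, at B3LYP-D3(BJ)/def2-SVP. The analysis yields a bond order of 0.50 for N2-H3 at the transition state and a bond order of 0.33 for C3-H3. Counted as progress, N2-H3 has covered 57% of the way to its product bond order, and C3-H3 has covered 65% of the way to its product bond order. On average the two forming and breaking bonds stand at 61% of their change in bond order. On the position of the saddle point along the path, the blind forecast that the transition state would be late holds: the transition state is late.

What of the energies? The convention comes in here: unless something else is named, an energy here is an electronic energy at M06-2X/def2-TZVP on geometries from B3LYP-D3(BJ)/def2-SVP in the gas phase, and a barrier is counted from the minimum at the reactant end of the path. Between the two ends the calculation finds a reaction energy of 49.0 kcal/mol in electronic energy between the minima at the two ends of the path at M06-2X/def2-TZVP//B3LYP-D3(BJ)/def2-SVP in the gas phase. How high is the climb? The geometry level itself has a 75.1 kcal/mol barrier in electronic energy above the minimum at the reactant end of the path at B3LYP-D3(BJ)/def2-SVP in the gas phase. A second functional on the same geometries returns an 81.5 kcal/mol barrier in electronic energy above the minimum at the reactant end of the path at ωB97M-V/def2-TZVP//B3LYP-D3(BJ)/def2-SVP in the gas phase. The value to be judged is an 80.2 kcal/mol barrier in electronic energy above the minimum at the reactant end of the path at M06-2X/def2-TZVP//B3LYP-D3(BJ)/def2-SVP in the gas phase. Against this number, the blind forecast of 68.0 kcal/mol for the barrier in electronic energy above the minimum at the reactant end of the path at M06-2X/def2-TZVP//B3LYP-D3(BJ)/def2-SVP in the gas phase lies 12.2 kcal/mol under the calculated value. At this level the reverse step is harder than the forecaster assumed, since the barrier exceeds the reaction energy by more than a small addition.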